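Notes to self on what "the barrier" means for this ring opening. Start with the reactant `C[C:7]1=[CH:4][CH2:5][O:9][S@:3](=O)[CH2:6]1`. It is a six-membered ring holding S3, O9, two methylene carbons (C5 and C6) and the double bond C7-C4. C7 carries a methyl group and C4 carries a hydrogen. S3 has one oxygen outside the ring, is bonded to O9 on one side and to the methylene C6 on the other. O9 is bonded to the methylene C5, which sits next to C4.

The products are `[CH2:5]=[CH:4][C:7](=[CH2:6])C` and `O=[S:3]=[O:9]`, so the ring has to come apart at two places. C6-S3 breaks and C5-O9 breaks. In the carbon chain left over, C6-C7 rises to a double bond, C4-C5 rises to a double bond, and C7-C4 drops to a single bond. O9-S3 rises to a double bond as the sulfur fragment leaves. At the transition state the reacting atoms form a ring of six atoms, and its shape is labelled endo.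

Questions to keep open. How high is the saddle point above the ring? And does one fixed set of geometries give one number, or as many numbers as there are methods applied to it?

Convention before any number: energies are given in electronic energy at ωB97M-V/def2-TZVP//B3LYP-D3(BJ)/def2-SVP in the gas phase, unless something else is named, and a barrier is counted from the reactant at its lowest located minimum.

For this step the calculation finds a barrier in electronic energy above the reactant at its lowest located minimum at ωB97M-V/def2-TZVP//B3LYP-D3(BJ)/def2-SVP in the gas phase that comes to 23.3 kcal/mol.

That is one entry among several for the same saddle point. Side by side: with the saddle point and the minima on both sides kept as optimised at B3LYP-D3(BJ)/def2-SVP, the barrier in electronic energy above the reactant at its lowest located minimum in the gas phase comes to 19.4 kcal/mol at B3LYP-D3(BJ)/def2-SVP, 20.5 kcal/mol at PBE0-D3(BJ)/def2-TZVP, 27.1 kcal/mol at ωB97X-D/def2-SVP, 22.6 kcal/mol at ωB97X-D/def2-TZVP and 23.3 kcal/mol at ωB97M-V/def2-TZVP.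

Now each shift against the method that made the geometries, one at a time. To begin, set against B3LYP-D3(BJ)/def2-SVP, PBE0-D3(BJ)/def2-TZVP//B3LYP-D3(BJ)/def2-SVP raises the barrier, counted from the reactant at its lowest located minimum, by 1.1 kcal/mol, both in electronic energy in the gas phase. Next, set against B3LYP-D3(BJ)/def2-SVP, ωB97X-D/def2-SVP//B3LYP-D3(BJ)/def2-SVP raises the barrier, counted from the reactant at its lowest located minimum, by 7.7 kcal/mol, both in electronic energy in the gas phase. To close the set, set against B3LYP-D3(BJ)/def2-SVP, ωB97X-D/def2-TZVP//B3LYP-D3(BJ)/def2-SVP raises the barrier, counted from the reactant at its lowest located minimum, by 3.2 kcal/mol, both in electronic energy in the gas phase.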